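Start with the difluoromethyl member and the propyl member, `Cl[C:9]1=[CH:7]C[CH:3]=[CH:1]1.FC(F)[CH:2]=[O:4]>>FC(F)[C@@H:2]1[C@H:7]2C[C@H:3]([CH:1]=[C:9]2Cl)[O:4]1` and `Cl[C:9]1=[CH:7]C[CH:3]=[CH:1]1.CCC[CH:2]=[O:4]>>CCC[C@@H:2]1[C@H:7]2C[C@H:3]([CH:1]=[C:9]2Cl)[O:4]1`. Both use the same diene, `Cl[C:9]1=[CH:7]C[CH:3]=[CH:1]1`, and each brings an aldehyde, `O=CC(F)F` in one case and `CCCC=O` in the other.

Reading the labels: C9 carries the chlorine and is bonded to C7 and C1, C1 is bonded to C3, and the ring methylene joins C3 to C7. On the aldehyde, C2 is the carbonyl carbon and O4 its oxygen. Two bonds form, C7-C2 and C3-O4. In the drawn product, C9-C1 rises to a double bond, while C7-C9, C1-C3 and C2-O4 each drops to a single bond. At the transition state the reacting atoms form a ring of six atoms. The two ends of the diene are not alike as drawn: C7 is bonded directly to the chlorine-bearing C9, whereas C3 is two bonds away from it. Carbon C2 goes to C7, and O4 goes to C3.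

The other two members share all of this: `[O:4]=[CH:2]c1ncco1` and `COC([CH:2]=[O:4])OC`. Only the group on C2 changes, and it sits directly on the carbonyl carbon, on one of the atoms that takes up a new bond. In all four, the atom attached to C2 is a carbon. Sorting by what that carbon carries gives three sets. In the difluoromethyl and dimethoxymethyl groups it is an open-chain carbon with two heteroatoms and one hydrogen, fluorines in one and methoxy oxygens in the other. In the oxazol-2-yl group it is a ring carbon lying between the ring nitrogen and the ring oxygen. In the propyl group it carries only carbon and hydrogen.

Open questions for these notes: how high is each barrier, what changes along with it from member to member, and how far has each new bond come at the transition state?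

Energies need their convention: unless something else is named, an energy here is an electronic energy at ωB97M-V/def2-TZVP on geometries from B3LYP-D3(BJ)/def2-SVP in the gas phase and a barrier is counted from the separated molecules. In rising order of the barrier in electronic energy above the separated molecules at ωB97M-V/def2-TZVP//B3LYP-D3(BJ)/def2-SVP in the gas phase: the difluoromethyl member, 12.6 kcal/mol; the dimethoxymethyl member, 14.9 kcal/mol, and the oxazol-2-yl member, 15.7 kcal/mol, about the same; the propyl member, 20.2 kcal/mol. Over the series the calculation finds a range of 7.6 kcal/mol between the lowest and the highest value of the barrier in electronic energy above the separated molecules at ωB97M-V/def2-TZVP//B3LYP-D3(BJ)/def2-SVP in the gas phase in the series. Beside it stands a range of 8.7 kcal/mol between the lowest and the highest value of the barrier in electronic energy above the separated molecules at B3LYP-D3(BJ)/def2-SVP in the gas phase in the series.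

Now the reaction energies. In rising order of the reaction energy in electronic energy between the separate, relaxed molecules of the two sides at ωB97M-V/def2-TZVP//B3LYP-D3(BJ)/def2-SVP in the gas phase: the difluoromethyl member, -19.1 kcal/mol; the dimethoxymethyl member, -17.0 kcal/mol; the oxazol-2-yl member, -13.5 kcal/mol; the propyl member, -12.3 kcal/mol.

Does the reaction energy go along with the barrier here?

Among the four members, in every pair that differs in both, the lower barrier in electronic energy above the separated molecules at ωB97M-V/def2-TZVP//B3LYP-D3(BJ)/def2-SVP in the gas phase goes with the lower reaction energy between the separate, relaxed molecules of the two sides.

On to the geometry of the transition state, with C3-O4 as the bond to look at. In rising order of the length of C3-O4 at the transition state: the oxazol-2-yl member, 2.00 Å; the propyl member, 2.07 Å; the dimethoxymethyl member, 2.13 Å, and the difluoromethyl member, 2.15 Å, about the same.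

How does the barrier go with the C3-O4 distance at the transition state?

Among the four members, in three of the four pairs that differ in both, the lower barrier in electronic energy above the separated molecules at ωB97M-V/def2-TZVP//B3LYP-D3(BJ)/def2-SVP in the gas phase goes with the longer C3-O4 distance at the transition state, in the other one with the shorter; in one further pair the barrier differs though that distance does not.

For C7-C2 the optimised structures have C7-C2 at 1.99 Å at the transition state of the oxazol-2-yl member and C7-C2 at 1.97 Å at the transition state of the propyl member. Alongside stand C7-C2 at 1.95 Å at the transition state of the difluoromethyl member and C7-C2 at 1.95 Å at the transition state of the dimethoxymethyl member.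

Lengths are one measure, bond orders another, and for the second one definition is needed: by bond order is meant the Wiberg bond order in the IAO basis, at B3LYP-D3(BJ)/def2-SVP. Where on the path does the saddle point stand? The transition state is central in all four members.

Then each new bond, member by member, on the way to its product bond order. C7-C2 has covered 53% of the way to its product bond order at the transition state of the oxazol-2-yl member, and C3-O4 has covered 41% of the way to its product bond order. C7-C2 has covered 52% of the way to its product bond order at the transition state of the difluoromethyl member, and C3-O4 has covered 31% of the way to its product bond order. At the transition state of the difluoromethyl member, C3-O4 is less advanced than C7-C2. C7-C2 has covered 53% of the way to its product bond order at the transition state of the propyl member, and C3-O4 has covered 36% of the way to its product bond order. C7-C2 is further along than C3-O4 at the transition state of the propyl member. C7-C2 has covered 53% of the way to its product bond order at the transition state of the dimethoxymethyl member, and C3-O4 has covered 33% of the way to its product bond order. At the transition state of the dimethoxymethyl member, C3-O4 is less advanced than C7-C2.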